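`FC(F)(F)[C:9]#[N+:5][O-:6].O=C1CCC[CH:3]=[C:4]1F`

At the saddle point of this cycloaddition the reacting atoms C9, N5, O6, C4 and C3 form a ring of five atoms. Three of them come from `FC(F)(F)[C:9]#[N+:5][O-:6]`, in which C9 carries the trifluoromethyl group and is drawn with a triple bond to the positively charged N5, which in turn holds the negatively charged O6. The other two come from `O=C1CCC[CH:3]=[C:4]1F`, a six-membered ring ketone whose ring double bond joins C3, bearing a hydrogen, to C4, bearing fluorine and standing next to the carbonyl carbon. In the product `O=C1CCC[C@H:3]2[C:9](C(F)(F)F)=[N:5][O:6][C@@:4]12F`, C9-C3 is a new bond and O6-C4 is a new bond. C9-N5 drops to a double bond, and C3-C4 drops to a single bond shared by the two fused rings.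

The saddle point and the minima on both sides were optimised at B3LYP-D3(BJ)/def2-SVP in the gas phase; every other level treated here is a single point on those structures. Two questions are open. How high is the barrier of this one step at each level? And how far does each value stand from that of the geometry's own level?

On the convention, what follows is electronic energy at B3LYP-D3(BJ)/def2-SVP in the gas phase wherever nothing else is named, with each barrier counted from the separated molecules. The optimisation level itself yields a barrier of 7.1 kcal/mol in electronic energy above the separated molecules at B3LYP-D3(BJ)/def2-SVP in the gas phase. The next level in the series leads to a barrier of 13.2 kcal/mol in electronic energy above the separated molecules at B3LYP/6-31G(d)//B3LYP-D3(BJ)/def2-SVP in the gas phase. With the dispersion term included, the calculation finds a barrier of 5.6 kcal/mol in electronic energy above the separated molecules at B3LYP-D3(BJ)/6-31G(d)//B3LYP-D3(BJ)/def2-SVP in the gas phase. The third single point has a barrier of 11.1 kcal/mol in electronic energy above the separated molecules at B3LYP-D3(BJ)/def2-TZVP//B3LYP-D3(BJ)/def2-SVP in the gas phase. For the two remaining levels the results are a barrier of 11.1 kcal/mol in electronic energy above the separated molecules at ωB97X-D/def2-SVP//B3LYP-D3(BJ)/def2-SVP in the gas phase and a barrier of 15.1 kcal/mol in electronic energy above the separated molecules at ωB97X-D/def2-TZVP//B3LYP-D3(BJ)/def2-SVP in the gas phase.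

The energy of the whole step was evaluated on the same structures. The geometry's own level gives a reaction energy of -47.8 kcal/mol in electronic energy between the separate, relaxed molecules of the two sides at B3LYP-D3(BJ)/def2-SVP in the gas phase. The three single points that come next yield a reaction energy of -44.3 kcal/mol in electronic energy between the separate, relaxed molecules of the two sides at B3LYP/6-31G(d)//B3LYP-D3(BJ)/def2-SVP in the gas phase, a reaction energy of -51.3 kcal/mol in electronic energy between the separate, relaxed molecules of the two sides at B3LYP-D3(BJ)/6-31G(d)//B3LYP-D3(BJ)/def2-SVP in the gas phase and a reaction energy of -42.6 kcal/mol in electronic energy between the separate, relaxed molecules of the two sides at B3LYP-D3(BJ)/def2-TZVP//B3LYP-D3(BJ)/def2-SVP in the gas phase. The last two have a reaction energy of -55.2 kcal/mol in electronic energy between the separate, relaxed molecules of the two sides at ωB97X-D/def2-SVP//B3LYP-D3(BJ)/def2-SVP in the gas phase and a reaction energy of -50.0 kcal/mol in electronic energy between the separate, relaxed molecules of the two sides at ωB97X-D/def2-TZVP//B3LYP-D3(BJ)/def2-SVP in the gas phase.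

The shifts of the barrier are taken in the same order of levels. Set against B3LYP-D3(BJ)/def2-SVP, B3LYP/6-31G(d)//B3LYP-D3(BJ)/def2-SVP raises the barrier, counted from the separated molecules, by 6.1 kcal/mol, both in electronic energy in the gas phase. Set against B3LYP-D3(BJ)/def2-SVP, B3LYP-D3(BJ)/6-31G(d)//B3LYP-D3(BJ)/def2-SVP lowers the barrier, counted from the separated molecules, by 1.5 kcal/mol, both in electronic energy in the gas phase. Set against B3LYP-D3(BJ)/def2-SVP, B3LYP-D3(BJ)/def2-TZVP//B3LYP-D3(BJ)/def2-SVP raises the barrier, counted from the separated molecules, by 4.0 kcal/mol, both in electronic energy in the gas phase. Set against B3LYP-D3(BJ)/def2-SVP, ωB97X-D/def2-SVP//B3LYP-D3(BJ)/def2-SVP raises the barrier, counted from the separated molecules, by 4.0 kcal/mol, both in electronic energy in the gas phase. Set against B3LYP-D3(BJ)/def2-SVP, ωB97X-D/def2-TZVP//B3LYP-D3(BJ)/def2-SVP raises the barrier, counted from the separated molecules, by 8.0 kcal/mol, both in electronic energy in the gas phase.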